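How high is the barrier of the step `C[CH:6]([NH:7][CH:4]=[C:8]=[O:2])[CH2:9]O>>C/[CH:6]=[NH+:7]/[CH:4]=[C:8](/[O-:2])[CH2:9]O`, and what does its transition state look like? The forecaster pictured an intramolecular transfer of the hydroxymethyl carbon C9 from C6 to the central ketene carbon C8. As drawn, C6 carries a methyl group, N7 and C9, C9 carries the hydroxyl group, N7 is joined to C4, and C4 is doubly bonded to C8, which is doubly bonded to O2. In the product C6 is doubly bonded to N7, which carries the positive charge, and O2 is singly bonded to C8 and carries the negative charge. So C9-C8 forms and C6-C9 breaks in this one step.

The forecaster reasoned that the nitrogen lone pair would push through C4 towards C8 and that C6 would give up the migrating group to become an iminium carbon. O2 should then take the negative charge, and the product should be an iminium paired with an enolate. The forecaster argued that such a charge-separated product should lie well above the neutral aminoketene. The forecaster concluded that the transition state should be late on a path climbing to that product. The forecaster reasoned that an alkyl group should migrate poorly because a carbon would be unable to bridge two centres with a lone pair or a pi system. The hydroxyl on C9 should give only weak help. The forecaster expected both C6-C9 and C9-C8 to be stretched at the saddle, with the forming bond slightly shorter than the breaking one. From all this one figure was guessed for the barrier and one for each of the two lengths.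

Now the energies. What follows is electronic energy at B3LYP-D3(BJ)/def2-SVP in the gas phase wherever nothing else is named, with each barrier counted from the minimum at the reactant end of the path. Over the whole step the calculation places a reaction energy of 1.8 kcal/mol in electronic energy between the minima at the two ends of the path at B3LYP-D3(BJ)/def2-SVP in the gas phase. The climb comes out as a 45.7 kcal/mol barrier in electronic energy above the minimum at the reactant end of the path at B3LYP-D3(BJ)/def2-SVP in the gas phase. The blind forecast of 50.0 kcal/mol for the barrier in electronic energy above the minimum at the reactant end of the path at B3LYP-D3(BJ)/def2-SVP in the gas phase came out 4.3 kcal/mol too high.

Next the bond that breaks: the optimised path has C6-C9 at 1.54 Å at the reactant end of the path, and the saddle point has C6-C9 at 2.20 Å at the transition state. The forecast of 2.15 Å for C6-C9 came out 0.05 Å too short, which counts as a hit. The new bond has C9-C8 at 1.53 Å at the product end of the path, and the saddle point has C9-C8 at 2.15 Å at the transition state. The forecast of 2.10 Å for C9-C8 came out 0.05 Å too short, which counts as a hit. C9-C8 at the transition state, 2.15 Å, is shorter than C6-C9, 2.20 Å.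

For the question of how far each bond has come, by bond order is meant the Wiberg bond order in the IAO basis, by charge the IAO charge. The computed saddle point carries C9-C8 with a bond order of 0.37 at the transition state and C6-C9 with a bond order of 0.39. Along the chain of atoms it has C6-N7 with a bond order of 1.28, C8-O2 with a bond order of 1.87 and C4-C8 with a bond order of 1.47. The charges run from C9 with a charge of -0.05 e at the reactant end of the path to C9 with a charge of -0.16 e at the transition state. The receiving atom runs from C8 with a charge of 0.35 e at the reactant end of the path to C8 with a charge of 0.30 e at the transition state. C9-C8 has made 39% of its change in bond order, and C6-C9 has made 59% of its change in bond order. On average the two forming and breaking bonds stand at 49% of their change in bond order. Along the path the bonds change in one stage. The blind forecast that the transition state would be late does not hold: the transition state is central. On the same geometries the more reliable ωB97M-V/def2-TZVP gives this step a barrier of 51.3 kcal/mol and a reaction energy of +10.2 kcal/mol.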